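`CCC[C:7]#[N+:2][S-:5].CS[CH:9]=[CH2:1]`

The two reactions differ in a single group: the alkene carbon C9 carries a methylthio group in `[CH2:1]=[CH:9]SC` and a carbamoyl group in `[CH2:1]=[CH:9]C(N)=O`, and the partner `CCC[C:7]#[N+:2][S-:5]` is common to both. These two reactions are called here the methylthio member and the carbamoyl member. In either member, C7 of the partner bonds to C9, S5 bonds to C1, C7-N2 drops from a triple to a double bond, and C9-C1 drops to a single bond, all in the same step. The products are `CCC[C:7]1=[N:2][S:5][CH2:1][C@@H:9]1SC` and `CCC[C:7]1=[N:2][S:5][CH2:1][C@@H:9]1C(N)=O`, each with a five-membered ring. Its ring atoms are C7, N2, S5, C1 and C9. The varied group stands directly on a reacting atom: C9 gains a bond, and C1, the methylene end next to it, gains the other.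

Several questions are open. How high is the barrier with each group? Does the distance at C9 differ between the two transition states, or the distance at C1, or both? Where does each step end?

For the energies below, the level is ωB97M-V/def2-TZVP//B3LYP-D3(BJ)/def2-SVP in the gas phase and the energies are given in electronic energy, unless something else is named; a barrier is counted from the separated molecules. For the bonds, by bond order is meant the Wiberg bond order in the IAO basis, at B3LYP-D3(BJ)/def2-SVP. In the calculation, from the methylthio member to the carbamoyl member the barrier in electronic energy above the separated molecules at ωB97M-V/def2-TZVP//B3LYP-D3(BJ)/def2-SVP in the gas phase goes down by 8.2 kcal/mol, from 10.9 kcal/mol to 2.7 kcal/mol.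

Now the transition states, one bond at a time. The group stands on C9. The bond to inspect next is therefore the one that ends there, C7-C9. In the optimised structures, C7-C9 at the transition state of the carbamoyl member, 2.26 Å, is longer than that bond at the transition state of the methylthio member, 2.22 Å. The other new bond closes on C1, the unsubstituted end of the alkene. At that end, S5-C1 at the transition state of the methylthio member, 2.67 Å, is longer than that bond at the transition state of the carbamoyl member, 2.60 Å.

How far have the new bonds come at these two structures? Computed bond orders answer this: the mean share of their change in bond order that the two forming bonds have made at the transition state of the methylthio member, 31%, and that at the transition state of the carbamoyl member, 30%, are about the same. Placed on the reaction path, the transition state is early in both members. Which of the two bonds has come further within each member? For the sulfur-containing group, at the transition state of the methylthio member, C7-C9 and S5-C1 are about equally far along, and for the amide group, S5-C1 and C7-C9 are about equally far along at the transition state of the carbamoyl member. How evenly do the two bonds change across the pair? Here, the synchronicity at the transition state of the methylthio member, 0.99, is larger than that at the transition state of the carbamoyl member, 0.92.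

Both steps end in the ring products drawn above, and the reaction energy in electronic energy between the separate, relaxed molecules of the two sides at ωB97M-V/def2-TZVP//B3LYP-D3(BJ)/def2-SVP in the gas phase for the methylthio member, -48.8 kcal/mol, is higher than that for the carbamoyl member, -50.0 kcal/mol. A second pair of barriers comes from the method of the geometries: the barrier in electronic energy above the separated molecules at B3LYP-D3(BJ)/def2-SVP in the gas phase for the carbamoyl member, -2.0 kcal/mol, is lower than that for the methylthio member, 5.6 kcal/mol.

Which distance at the transition state goes with the barrier in this pair?

In this pair the lower barrier in electronic energy above the separated molecules at ωB97M-V/def2-TZVP//B3LYP-D3(BJ)/def2-SVP in the gas phase goes with the shorter S5-C1 distance at the transition state.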